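`Br[c:7]1[cH:9][cH:5]o[cH:8]1.O=C1C=CC(=O)[CH:3]=[C:6]1Cl`

Two bonds have to be made here, C5-C6 and C8-C3, and as drawn none has to be broken outright: `Br[c:7]1[cH:9][cH:5]o[cH:8]1.O=C1C=CC(=O)[CH:3]=[C:6]1Cl>>O=C1C=CC(=O)[C@@H:3]2[C@H:8]3O[C@H:5]([CH:9]=[C:7]3Br)[C@:6]12Cl`. On the drawing, C5 and C8 are the two carbons bonded to the oxygen of the five-membered ring, C7 carries the bromine, and C6 carries the chlorine on the six-membered ring with its two carbonyl groups. C9-C7 rises to a double bond. C5-C9 drops to a single bond, C7-C8 drops to a single bond, and C6-C3 drops to a single bond. The oxygen ends up as a bridge between C5 and C8, and a new six-membered ring runs through C5, C9, C7, C8, C3 and C6. As drawn, from left to right, this step is a Diels-Alder reaction. The saddle point is endo.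

How high is the barrier to this step? When somebody hands me one figure for it, what kind of energy is that figure, and how far does it move if it is counted another way? Does it move with the level of theory, and with a solvent around the molecules?

One ground rule comes before any figure: what follows is electronic energy at ωB97M-V/def2-TZVP on geometries from B3LYP-D3(BJ)/def2-SVP in the gas phase, with each barrier counted from the separated molecules, wherever nothing else is named. For this step the calculation gives a 16.1 kcal/mol barrier above the separated molecules, in electronic energy at ωB97M-V/def2-TZVP//B3LYP-D3(BJ)/def2-SVP in the gas phase.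

Now keep that saddle point and change the kind of energy. Zero-point energy comes in with a 16.9 kcal/mol barrier above the separated molecules, in electronic energy with zero-point energy at ωB97M-V/def2-TZVP//B3LYP-D3(BJ)/def2-SVP in the gas phase. Enthalpy gives a 16.5 kcal/mol barrier above the separated molecules, in enthalpy at ωB97M-V/def2-TZVP//B3LYP-D3(BJ)/def2-SVP in the gas phase. The next kind of energy brings a 30.9 kcal/mol barrier above the separated molecules, in free energy (harmonic, 1 atm) at ωB97M-V/def2-TZVP//B3LYP-D3(BJ)/def2-SVP in the gas phase. A different treatment of the low modes gives a 31.4 kcal/mol barrier above the separated molecules, in free energy (low modes after Grimme, 1 atm) at ωB97M-V/def2-TZVP//B3LYP-D3(BJ)/def2-SVP in the gas phase. The standard state of a free energy for dissolved molecules is the fixed reference concentration at which each molecule is counted. That change of reference gives a 29.0 kcal/mol barrier above the separated molecules, in free energy (harmonic, 1 M) at ωB97M-V/def2-TZVP//B3LYP-D3(BJ)/def2-SVP in the gas phase. With both changes in place, the figure is a 29.5 kcal/mol barrier above the separated molecules, in free energy (low modes after Grimme, 1 M) at ωB97M-V/def2-TZVP//B3LYP-D3(BJ)/def2-SVP in the gas phase.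

Next, hold the structures still and change the method. In the calculation, keeping the structures of the saddle point and of the minima on both sides as B3LYP-D3(BJ)/def2-SVP gave them, the barrier in electronic energy above the separated molecules in the gas phase is 13.4 kcal/mol at B3LYP-D3(BJ)/def2-SVP, 17.7 kcal/mol at B3LYP-D3(BJ)/def2-TZVP, 13.4 kcal/mol at M06-2X/6-31G(d), 17.2 kcal/mol at M06-2X/def2-TZVP and 16.1 kcal/mol at ωB97M-V/def2-TZVP. Taking them one at a time, from B3LYP-D3(BJ)/def2-SVP to B3LYP-D3(BJ)/def2-TZVP//B3LYP-D3(BJ)/def2-SVP the barrier, counted from the separated molecules, rises by 4.3 kcal/mol; both barriers are in electronic energy in the gas phase. Next, from B3LYP-D3(BJ)/def2-SVP to M06-2X/6-31G(d)//B3LYP-D3(BJ)/def2-SVP the barrier, counted from the separated molecules, moves by 0.0 kcal/mol: the two values count as about the same; both barriers are in electronic energy in the gas phase. Then, from B3LYP-D3(BJ)/def2-SVP to M06-2X/def2-TZVP//B3LYP-D3(BJ)/def2-SVP the barrier, counted from the separated molecules, rises by 3.8 kcal/mol; both barriers are in electronic energy in the gas phase.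

What does a solvent around the molecules do to the barrier? For the polar case, the barrier, counted from the separated molecules, falls by 1.1 kcal/mol on the way from the gas phase into a conductor-like polarizable continuum model of acetonitrile, at B3LYP-D3(BJ)/def2-SVP, in electronic energy. With the second model, the barrier, counted from the separated molecules, moves by 0.8 kcal/mol on the way from the gas phase into the SMD (solvation model based on density) continuum model of acetonitrile, at B3LYP-D3(BJ)/def2-SVP, in electronic energy: the two values count as about the same. Turning to toluene, the barrier, counted from the separated molecules, moves by 0.6 kcal/mol on the way from the gas phase into a conductor-like polarizable continuum model of toluene, at B3LYP-D3(BJ)/def2-SVP, in electronic energy: the two values count as about the same. With its second model, the barrier, counted from the separated molecules, moves by 0.3 kcal/mol on the way from the gas phase into the SMD (solvation model based on density) continuum model of toluene, at B3LYP-D3(BJ)/def2-SVP, in electronic energy: the two values count as about the same.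

Where does the step lead? The step has a reaction energy of 2.7 kcal/mol between the minima at the two ends of the path, in electronic energy at B3LYP-D3(BJ)/def2-SVP in the gas phase. It also has a reaction energy of -4.6 kcal/mol between the minima at the two ends of the path, in electronic energy at ωB97M-V/def2-TZVP//B3LYP-D3(BJ)/def2-SVP in the gas phase.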